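Take the reaction as drawn: `CN(C)C(=O)[CH2:2][C:3](=O)[N-:1][N+:8](C)(C)C>>CN(C)C(=O)[CH2:2][N:1]=[C:3]=O.C[N:8](C)C`. Read the left side atom by atom with me. N1 carries the formal negative charge, and it has two neighbours, the acyl carbon C3 and N8. N8 carries the formal positive charge and bears three methyl groups besides N1. C3 is a carbonyl carbon: it holds its oxygen, N1 and the methylene carbon C2. C2 stands between two carbonyl carbons, with C3 on one side and the carbon of the dimethylamide group on the other. So the negative nitrogen sits directly on the positive one, and the methylene group sits next to the acyl carbon.

As drawn, from left to right, this step is a Curtius-type rearrangement of an N-acyl aminimide, the carbon group passing from the acyl carbon to nitrogen as the tertiary amine leaves.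

Now set the two sides against each other. On the right, `CN(C)C(=O)[CH2:2][N:1]=[C:3]=O` has N1 between C2 and C3, and C3 holds N1 and its oxygen alone. The dimethylamide group stays on C2. N8 has gone off with its three methyl groups as `C[N:8](C)C`. You can read the changes from this. Two bonds break, C2-C3 and N1-N8, and one new bond forms, C2-N1. C3-N1 rises to a double bond. Those are the bonds for you to follow.

You need two conventions for the walk along the path. Energies are given in electronic energy at B3LYP-D3(BJ)/def2-SVP in the gas phase and a barrier is counted from the minimum at the reactant end of the path, unless something else is named. Charges are IAO charges and bond orders are Wiberg bond orders in the IAO basis. The path has a single stage.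

Where does the transition state lie? 47% of the stretch of the path in which the bonds change lies before the transition state. Keep your eye on C2, N1 and N8 there: once 47% of the stretch of the path in which the bonds change lies behind, the electronic energy at B3LYP-D3(BJ)/def2-SVP in the gas phase has come to 34.0 kcal/mol above the minimum at the reactant end of the path; C2-N1 measures 2.03 Å (bond order 0.34), C2-C3 measures 1.81 Å (0.47), N1-N8 measures 2.23 Å (0.23).

How high is that barrier? The calculation gives a 34.0 kcal/mol barrier at B3LYP-D3(BJ)/def2-SVP in the gas phase, in electronic energy, above the minimum at the reactant end of the path. Right beside it stands a 39.6 kcal/mol barrier at ωB97M-V/def2-TZVP//B3LYP-D3(BJ)/def2-SVP in the gas phase, in electronic energy, above the minimum at the reactant end of the path.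

How far have the bond changes come at that saddle point? Judged by how far the bond changes have come at the transition state, 53% on average (under 40% early, over 60% late), the transition state is central; the per cent of the stretch says where it lies on the way, which is another measure.

Do the three bonds change together, or one after the other? Along the path C2-N1 lags behind N1-N8. Bond by bond, N1-N8 is half changed at 32% of the stretch of the path in which the bonds change, C2-C3 is half changed at 46% of that stretch, and C2-N1 is half changed at 59% of that stretch.

Which has come further at the transition state, C2-N1 or N1-N8? At the transition state, C2-N1 is less advanced than N1-N8.

Go on along the path and look again at C2, N1 and N8: once 97% of the stretch of the path in which the bonds change lies behind, the electronic energy at B3LYP-D3(BJ)/def2-SVP in the gas phase has come to 1.3 kcal/mol below the minimum at the reactant end of the path; C2-N1 measures 1.52 Å (bond order 0.89), C2-C3 measures 2.12 Å (0.06), N1-N8 measures 2.75 Å (0.01).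

Note this: the point at 97% of that stretch is not the path's end: its energy stands 23.2 kcal/mol above the minimum at the product end of the path. For the whole step, the computed result is a reaction energy of -24.5 kcal/mol at B3LYP-D3(BJ)/def2-SVP in the gas phase, in electronic energy, between the minima at the two ends of the path.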